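The question is how this step runs along its path: where the transition state lies, how high the barrier is, and whether the two new bonds change together or one after the other.

`[CH2:7]=[N+:6]1CCC(=O)[N-:2]1` is built on a five-membered ring that holds two adjacent nitrogen atoms and a carbonyl group. N2 carries the negative formal charge and sits next to the carbonyl carbon. N6 carries the positive formal charge, stands next to a ring methylene group and is double-bonded to C7, a methylene end outside the ring. In `C[C:3]#[C:4]c1cccnc1`, C3 and C4 are joined by a triple bond; C3 bears a methyl group and C4 a pyridine ring.

The reaction as drawn is `O=C1CC[N+:6](=[CH2:7])[N-:2]1.C[C:3]#[C:4]c1cccnc1>>C[C:3]1=[C:4](c2cccnc2)[N:2]2C(=O)CC[N:6]2[CH2:7]1`. As drawn, from left to right, this step is a 1,3-dipolar cycloaddition of an azomethine imine to an alkyne. Two bonds form, C7-C3 and N2-C4, so the methylene end binds the methyl-bearing alkyne carbon and the anionic nitrogen binds the pyridine-bearing one. C7-N6 drops to a single bond, and C3-C4 goes from a triple bond to a double bond in `CC1=C(c2cccnc2)N2C(=O)CCN2C1`. What the drawing leaves open is the height of the barrier, the place of the transition state and the sequence of the two bonds.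

For all that comes, the level is B3LYP-D3(BJ)/def2-SVP in the gas phase, the energies are given in electronic energy and a barrier is counted from the complex of the two partners, unless something else is named. Throughout, by bond order is meant the Wiberg bond order in the IAO basis, by charge the IAO charge.

Look at the two pairs of atoms that have to bond, C7 with C3 and N2 with C4. 1% into the stretch of the path in which the bonds change, the electronic energy at B3LYP-D3(BJ)/def2-SVP in the gas phase stands at 9.3 kcal/mol above the complex of the two partners; C7-C3 is 2.65 Å long (bond order 0.06), N2-C4 is 2.72 Å long (0.04).

Where does the transition state lie? 30% of the stretch of the path in which the bonds change lies before the transition state. In the calculation, the climb to it comes out as a 15.8 kcal/mol barrier above the complex of the two partners, in electronic energy at B3LYP-D3(BJ)/def2-SVP in the gas phase. Right beside that stands a 19.6 kcal/mol barrier above the complex of the two partners, in electronic energy at ωB97M-V/def2-TZVP//B3LYP-D3(BJ)/def2-SVP in the gas phase.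

How far have the two forming bonds come at that saddle point? At the transition state the two forming bonds stand, on average, at 27% of their change in bond order; under 40% counts as early and over 60% as late, so it is early; the per cent of the stretch measures something else, the place on the way. Which of C7-C3 and N2-C4 has come further there? At the transition state, N2-C4 is less advanced than C7-C3.

Do the two bonds change together or one after the other? Along the path C7-C3 changes before N2-C4. C7-C3 reaches half of its change at 37% of the stretch of the path in which the bonds change, and N2-C4 reaches half of its change at 65% of that stretch. The path has a single stage.

Now C7-C3 and N2-C4 once more. 98% into the stretch of the path in which the bonds change, the electronic energy at B3LYP-D3(BJ)/def2-SVP in the gas phase stands at 27.3 kcal/mol below the complex of the two partners; C7-C3 is 1.52 Å long (bond order 0.99), N2-C4 is 1.52 Å long (0.96). At 98% of that stretch the path is not yet at its end: the energy there lies 19.6 kcal/mol above the minimum at the product end of the path. The step has a reaction energy that comes to -46.9 kcal/mol between the minima at the two ends of the path, in electronic energy at B3LYP-D3(BJ)/def2-SVP in the gas phase.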